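Start with the ring of atoms in which the bonds change, and to find it, read the reaction as drawn: `Clc1cccc([N:8]=[N+:9]=[N-:6])c1.C[C:5]1=[CH:2]C1>>C[C@@:5]12C[C@@H:2]1[N:6]=[N:9][N:8]2c1cccc(Cl)c1`. The step drawn here, read from left to right, is a 1,3-dipolar cycloaddition of an azide to an alkene.

Which atoms make up that ring? At the saddle point it holds five reacting atoms: N8, N9 and N6 from the azide, C5 and C2 from the alkene. You can place each of them on the drawing.

Take the azide, `[N-:6]=[N+:9]=[N:8]c1cccc(Cl)c1`, to begin with. Its three nitrogens form a chain. N8 is the inner end and is bonded to a benzene ring; N9 stands in the middle and carries a formal positive charge; N6 is the outer end and carries a formal negative charge. The benzene ring bears a chlorine atom at the meta position: one ring carbon lies between the carbon bonded to N8 and the carbon bearing the chlorine.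

Now the alkene, `C[C:5]1=[CH:2]C1`. What is it? It is a methylcyclopropene, a three-membered carbon ring with its double bond between C5 and C2. What sits on those two atoms? C5 bears the methyl group, and C2 bears one hydrogen. A methylene carbon, the third atom of the small ring, is bonded to both of them.

Which bonds change? Two bonds form: N8-C5 joins the aryl-bearing nitrogen to the methyl-bearing carbon, and N6-C2 joins the outer nitrogen to the carbon with the hydrogen. C5-C2 drops to a single bond, and N8-N9 drops to a single bond. N6-N9 is drawn as a double bond on both sides of the arrow.

What do you have at the end of the arrow? Look at the product, `C[C@@:5]12C[C@@H:2]1[N:6]=[N:9][N:8]2c1cccc(Cl)c1`. It has two rings that share the C5-C2 bond: the three-membered carbon ring, which keeps its methylene carbon, and a new ring of three nitrogens with C5 and C2. C5 now bears four groups: the methyl group, the methylene carbon, C2 and N8. N8 bears the chlorophenyl group, and the formal charges of the azide are gone.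

Energies are electronic, at B3LYP-D3(BJ)/def2-SVP in the gas phase, counted from the complex of the two partners; how far a bond has come means the share made of its change in Wiberg bond order between the path's two ends. 15.6 kcal/mol up to the saddle point, -45.0 kcal/mol from end to end of the path. The saddle point in numbers: N8-C5 2.33 Å (bond order 0.21) and N6-C2 2.19 Å (bond order 0.29). 25%: so far, on the mean, the two forming bonds have come at the saddle point; over 434 steps of the class, computed alike, the median is 35%, and the middle eight tenths run from 26% to 39%: this step lies at the lower edge of that span, within a point of its end. Halved at the median of their reaction energies, -21.0 kcal/mol, these steps show a median of 34% at the saddle points of the more downhill half and of 37% in the other half: in this class the bonds have come less far at the saddle points of the more downhill steps; this step is of the more downhill half. Three classes, computed alike and ordered by their median reaction energies, each with that median and, behind it, the median of how far the bonds have come at its saddle points: an addition of a singlet carbene to an alkyne (a cyclopropene forms), 45 steps: -66.8 kcal/mol, 26%; this step's class, 434 steps: -21.0 kcal/mol, 35%; a retro-Diels-Alder loss of an alkyne from a 7-oxanorbornadiene to a furan, 90 steps: +11.2 kcal/mol, 60%. On a next step of this step's class allow for 9 points to either side of the class's median: eight of ten or more of its steps lie within that; less far the more downhill that next step is.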